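Which groups sit on the reacting atoms of `CC(C)(C)[C:1]#[N+:5][CH2-:2].FC(F)(F)[C:3]#[CH:7]>>CC(C)(C)[C:1]1=[N:5][CH2:2][CH:7]=[C:3]1C(F)(F)F`? In the nitrile ylide, a tert-butyl group stands on C1, and C1 is triply bonded to N5, which bears the formal positive charge. N5 is also joined to C2, a methylene end with the formal negative charge. In the alkyne, a trifluoromethyl group stands on C3, and the other carbon of the triple bond, C7, bears one hydrogen.

As drawn, from left to right, this step is a 1,3-dipolar cycloaddition of a nitrile ylide to an alkyne.

Which bonds change between these atoms? Two bonds form: C1-C3 joins the carbon with the tert-butyl group to the carbon with the trifluoromethyl group, and C2-C7 joins the methylene end to the hydrogen-bearing carbon of the alkyne. C1-N5 drops to a double bond, and C3-C7 drops to a double bond.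

What is new in the product? It holds a five-membered ring of C1, N5, C2, C7 and C3, and the formal charges on N5 and C2 are gone.

Counted from the complex of the two partners: electronic energies, gas phase, geometries from B3LYP-D3(BJ)/def2-SVP throughout.

This step's barrier reads 4.3 kcal/mol at B3LYP/def2-SVP and 2.7 kcal/mol at B3LYP-D3(BJ)/def2-SVP, a move by -1.6 kcal/mol. That move has a median of -1.7 kcal/mol in its class (42 steps computed alike) and runs from -2.8 kcal/mol to -0.5 kcal/mol in eight of ten: this step lies inside that span. With the median of the class added, the barrier at B3LYP/def2-SVP met the one at B3LYP-D3(BJ)/def2-SVP within 1.2 kcal/mol in eight of ten or more of the counted steps; the same sum and allowance serve for a next step computed alike. Left as it stands, this step's 4.3 kcal/mol at B3LYP/def2-SVP lies 1.6 kcal/mol from its barrier at B3LYP-D3(BJ)/def2-SVP; the class's median added gives a sum of 2.6 kcal/mol, 0.1 kcal/mol away: within the allowance. This step belongs to the 42 steps counted.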